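`C/[N+:8]([CH2-:6])=[CH:3]/C#N.CC(=O)N[CH:5]=[CH2:1]`

Notes to self on one ring closure, forecast first and calculation second. On seeing the two structures, the forecaster thought of a single ring-closing addition of the ylide across the alkene. The forecaster reasoned that the cyano group would pull electron density out of the ylide. It reasoned that the acetamido nitrogen would push density into the alkene and gather it on the terminal carbon C1. The unsubstituted methylene end C6 was thought to be the ylide's most reactive terminus, and nothing was expected to impede approach there. The contact of C6 with C1 should therefore be the tighter one at the saddle point. The contact of C3 with C5 would join two substituted carbons and was expected to stay long. The forecaster argued that the cyano group could steady leftover negative charge on C3, which should add to the unevenness. On the energy side, the forecaster judged that the cost of bringing the molecules together would already be paid in the complex. The forecaster concluded that the ring closure should release a great deal of energy and that the saddle point would lie near the reactants.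

Now the bookkeeping from the drawn structures. The whole step is `C/[N+:8]([CH2-:6])=[CH:3]/C#N.CC(=O)N[CH:5]=[CH2:1]>>CC(=O)N[C@H:5]1[C@@H:3](C#N)[N:8](C)[CH2:6][CH2:1]1`. To fix the names, partner A is `[CH2-:6]/[N+:8](C)=[CH:3]\C#N`, which bears C3, C6 and N8, and partner B is `[CH2:1]=[CH:5]NC(C)=O`, which bears C1 and C5. C3-C5 forms and C6-C1 forms, and the product `CC(=O)N[C@@H:5]1[CH2:1][CH2:6][N:8](C)[C@@H:3]1C#N` holds a five-membered ring. C5-C1 is drawn double in the alkene and drops to a single bond in the ring, as does the ylide's C3-N8 double bond. The saddle point I am looking at is the exo one.

Geometry comes next, starting with the methylene end. The optimised saddle point has C6-C1 measuring 2.20 Å at the transition state. On that distance, the forecast of 2.20 Å for C6-C1 is exactly the calculated value and counts as a hit. For scale, the ring ends up with C6-C1 measuring 1.52 Å at the product end of the path. The other new contact, between the two substituted carbons, shows up as C3-C5 measuring 2.78 Å at the transition state. The forecast of 2.50 Å for C3-C5 is 0.28 Å shorter than the calculated value. Side by side, C3-C5 at the transition state, 2.78 Å, is longer than C6-C1, 2.20 Å.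

How far along are the bonds themselves? A definition before anything else: by bond order is meant the Wiberg bond order in the IAO basis, by charge the IAO charge, at B3LYP-D3(BJ)/def2-SVP. In these terms C6-C1 stands at 36% of its change in bond order at the transition state, while C3-C5 stands at 17% of its change in bond order. The alkene bond still carries a bond order of 1.53 for C5-C1. Averaged, the two forming bonds have made 26% of their change in bond order on average. Where that puts the saddle point on the path: the blind forecast that the transition state would be early holds: this is an early transition state.

A quick look at electron flow between the fragments: partner A has taken up 0.03 e of charge at the transition state. As for the frontier orbitals, the gap from the HOMO of partner A to the LUMO of partner B at B3LYP-D3(BJ)/def2-SVP, 5.0 eV, and the gap from the HOMO of partner B to the LUMO of partner A at B3LYP-D3(BJ)/def2-SVP, 4.9 eV, are about the same.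

Energies close the notes. Convention to remember: energies are given in free energy (harmonic, 1 M) at ωB97M-V/def2-TZVP//B3LYP-D3(BJ)/def2-SVP in the gas phase, unless something else is named, and a barrier is counted from the complex of the two partners. The thermodynamics of the closure come out as a reaction energy of -45.5 kcal/mol in free energy (harmonic, 1 M) between the minima at the two ends of the path at ωB97M-V/def2-TZVP//B3LYP-D3(BJ)/def2-SVP in the gas phase. For the fragment analysis, the 8.5 kcal/mol of electronic energy to distort partner A, the 5.3 kcal/mol of electronic energy to distort partner B and the electronic interaction energy of -19.0 kcal/mol between them add up to the barrier of -5.2 kcal/mol in electronic energy above the separated molecules at B3LYP-D3(BJ)/def2-SVP in the gas phase. Other functionals on the same geometries are worth keeping for reference, for instance a 9.6 kcal/mol barrier in free energy (harmonic, 1 M) above the complex of the two partners at PBE0-D3(BJ)/def2-TZVP//B3LYP-D3(BJ)/def2-SVP in the gas phase. Another one yields a 12.0 kcal/mol barrier in free energy (harmonic, 1 M) above the complex of the two partners at ωB97X-D/def2-SVP//B3LYP-D3(BJ)/def2-SVP in the gas phase. The value I will quote for this step is a 12.9 kcal/mol barrier in free energy (harmonic, 1 M) above the complex of the two partners at ωB97M-V/def2-TZVP//B3LYP-D3(BJ)/def2-SVP in the gas phase. As for the height of the climb, the blind forecast of 14.0 kcal/mol for the barrier in free energy (harmonic, 1 M) above the complex of the two partners at ωB97M-V/def2-TZVP//B3LYP-D3(BJ)/def2-SVP in the gas phase lies 1.1 kcal/mol over the calculated value and counts as a hit.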